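`O=[C:7]=[CH:2]F.Fc1cc(F)cc([CH:6]=[O:9])c1`

The bonds to be made are C2-C6 and C7-O9, and the reaction that calls for them is `O=[C:7]=[CH:2]F.Fc1cc(F)cc([CH:6]=[O:9])c1>>O=[C:7]1[C@@H:2](F)[C@H:6](c2cc(F)cc(F)c2)[O:9]1`. The step drawn here, read from left to right, is a [2+2] cycloaddition of a ketene with a carbonyl compound to a beta-lactone. One reactant is fluoroketene. Its central carbon, C7, carries a terminal oxygen through one double bond and C2 through another, and it bears no further substituent. C2, at the other end of this cumulated unit, bears one fluorine and one hydrogen. The other reactant is an aromatic aldehyde. Its carbonyl carbon, C6, bears one hydrogen and a phenyl ring, and its carbonyl oxygen, O9, has no other neighbour. The phenyl ring carries two fluorine atoms, each meta to C6 and meta to the other, and hydrogen stands on its remaining three free positions. Two bonds form: C2-C6 joins the fluorine-bearing ketene carbon to the aldehyde carbon, and C7-O9 joins the central ketene carbon to the aldehyde oxygen. No bond breaks as drawn. C2-C7 drops to a single bond, and C6-O9 drops to a single bond. The terminal oxygen on C7 remains drawn with its double bond. The product, `O=[C:7]1[C@@H:2](F)[C@H:6](c2cc(F)cc(F)c2)[O:9]1`, has a new four-membered ring made up of C7, C2, C6 and O9, in that sequence around the ring. Within this ring C7 is the lactone carbonyl carbon, C2 bears fluorine and hydrogen, and C6 bears hydrogen and the difluorophenyl group. C2 and C6 are stereocentres, each drawn with a defined configuration. Geometries from B3LYP-D3(BJ)/def2-SVP; on them electronic energies in the gas phase, barriers from the separated molecules. The barrier of this step: 11.8 kcal/mol at M06-2X/def2-TZVP; 11.3 kcal/mol at ωB97M-V/def2-TZVP; the move, -0.5 kcal/mol. In its class, 357 steps computed alike, the same change comes to -0.9 kcal/mol in the median and to between -1.3 kcal/mol and 0.0 kcal/mol in eight of ten: this step lies inside that span. A next step of this class computed alike: its barrier at M06-2X/def2-TZVP plus the class's median, give or take 0.9 kcal/mol, is what to expect at ωB97M-V/def2-TZVP: it held in eight of ten or more of these steps. Held against this step: the sum, 10.9 kcal/mol, lies 0.4 kcal/mol from the barrier at ωB97M-V/def2-TZVP, 11.3 kcal/mol: inside the allowance.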